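Rings first, to answer your question of what moves in this molecule. An aromatic ring carrying an acetyl group is joined through a urea and an alkene chain to a piperidine, and that piperidine holds a benzyl arm ending in a fluorinated aromatic ring. Here is the whole molecule: `CC(=O)c1cccc(NC(=O)N/C=C/[CH2:6][N:2]2[CH2:3][CH2:1][CH2:4][C@@H:7]([CH2:8]c3ccc(F)cc3)[CH2:5]2)c1`. The motion is a piperidine ring leaving its chair. The aromatic rings and the urea ride along outside this motion, and the atoms that fold are C3-C1-C4-C7-C5-N2. Read the neighbours of the folding atoms with care. N2 is bonded to C3, C5 and C6, and C6 is the methylene that leads out to the alkene chain. C7 is bonded to C4, C5 and C8, and C8 is the methylene of the benzyl arm. C5 sits between N2 and C7, linking both substituted ring atoms. A neural network potential named OrbMol v2 gave both energies and geometries. The drawing leaves several things open. How do the arms on C7 and N2 stand at the start, axial or equatorial? C8 on C7 is axial and C6 on N2 is equatorial in the starting chair. Is this chair the lower of the pair? Whether this chair is the lower of the two was not computed. What shapes does the ring take at the ends of this step? The ring sets out as a chair and ends as a twist-boat. Does the nitrogen change its geometry as the carbons fold? In the chair the total of the bond angles around N2 is about 335°, at the transition state 334°, in the twist-boat about 340°. How deep does the ring fold along the way? The total pucker of the ring is 0.58 Å in the chair, 0.60 Å at the saddle and 0.79 Å in the twist-boat. The potential approximates ωB97M-V in def2-TZVPD. Now for the cost of the step, read along the same path. Energies are gas-phase electronic energy, counted from the first minimum. The path opens with a climb of 10.7 kcal/mol to the saddle point. A single initial conformer underlies the barrier. The step ends 5.4 kcal/mol above its start. Its end point holds the ring behind a return barrier of 5.3 kcal/mol. The opposite chair lies beyond this step and was left out.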